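The reactant `CCC(=O)[N:9]=[S@:5](C)[CH:8](C)[CH3:4]` carries a propanoyl group on N9, and N9 is drawn with a double bond to S5. S5 bears a methyl group and C8, the secondary carbon of an isopropyl group. Next to C8 stands C4, one of the two methyl carbons of that isopropyl group, and C4 holds H4.

The step as drawn is `CCC(=O)[N:9]=[S@:5](C)[CH:8](C)[CH3:4]>>CCC(=O)[NH:9][S:5]C.C[CH:8]=[CH2:4]`. As drawn, from left to right, this step is a syn elimination of a sulfilimine over five centres, the nitrogen taking the beta hydrogen, giving an alkene and a sulfenamide. In this drawing H4-N9 forms, H4-C4 and C8-S5 break, C4-C8 rises to a double bond, and S5-N9 drops to a single bond.

From the structures one would expect N9 to reach over to H4 within a cyclic arrangement of N9, S5, C8, C4 and H4. The forecaster reasoned that a nitrogen should accept a proton better than a sulfoxide oxygen, and that the propanoyl group should blunt its basicity somewhat. The secondary carbon C8 would stabilise positive character as the carbon-sulfur bond stretches. The forecaster expected a barrier well below that of a simple sulfoxide. The forecaster argued that the hydrogen transfer should run ahead, since a push from a carbanion-like C4 would be what finally expels the sulfur. H4-C4 was thus expected to change earlier than C8-S5. The forecaster judged that the transition state should be central, since bond making and breaking would both be substantially advanced. The forecaster reasoned that coupled motions should give a path in one stage.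

Here the level is B3LYP-D3(BJ)/def2-SVP in the gas phase, energies are told in electronic energy and a barrier is measured from the minimum at the reactant end of the path, save where something else is named. Bond orders are Wiberg bond orders in the IAO basis.

For the atoms H4 and S5, 1% of the way along the stretch of the path in which the bonds change, the electronic energy at B3LYP-D3(BJ)/def2-SVP in the gas phase lies 9.3 kcal/mol above the minimum at the reactant end of the path; H4-N9 measures 2.07 Å (bond order 0.04), H4-C4 measures 1.10 Å (0.90), C8-S5 measures 1.92 Å (0.85). Looking again at H4 and S5, 49% of the way along that stretch, the energy lies at 19.6 kcal/mol; H4-N9 measures 1.70 Å (bond order 0.15), H4-C4 measures 1.14 Å (0.77), C8-S5 measures 2.29 Å (0.62). At 49% of that stretch the path is not yet at its end: the energy there lies 28.8 kcal/mol above the minimum at the product end of the path. The step has a reaction energy that comes to -9.2 kcal/mol in electronic energy between the minima at the two ends of the path at B3LYP-D3(BJ)/def2-SVP in the gas phase.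

Where does the transition state lie? The transition state comes at 63% of the stretch of the path in which the bonds change. The blind forecast that the transition state would be central holds: the three forming and breaking bonds have made 45% of their change in bond order at the transition state, on average: by that measure (under 40% early, over 60% late) it is central; where it lies on the way, in per cent of the stretch, is another measure.

How high is the barrier? The calculation gives a 33.7 kcal/mol barrier in electronic energy above the minimum at the reactant end of the path at ωB97M-V/def2-TZVP//B3LYP-D3(BJ)/def2-SVP in the gas phase. The path itself shows a 22.5 kcal/mol barrier in electronic energy above the minimum at the reactant end of the path at B3LYP-D3(BJ)/def2-SVP in the gas phase. The blind forecast of 28.0 kcal/mol for the barrier in electronic energy above the minimum at the reactant end of the path at B3LYP-D3(BJ)/def2-SVP in the gas phase turned out 5.5 kcal/mol too high.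

Do the bonds to H4 change together or one after the other? Along the path H4-C4 and H4-N9 change together. For the two breaking bonds, H4-C4 reaches half of its change at 65% of the stretch of the path in which the bonds change, and C8-S5 reaches half of its change at 62% of that stretch. The blind forecast that H4-C4 would change before C8-S5 along the path stays open: the calculation does not settle it. As for the shape of the profile, the forecast that the path would run in one stage holds: the path runs in one stage.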